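`COC(OC)[C@H:6](C)[C:3](=O)[N:9]=[N+:4]=[N-:1]`

C6 carries a hydrogen, a methyl group and a dimethoxymethyl group, whose acetal carbon bears two methoxy groups. C6 is a stereocentre, and its fourth bond runs to C3, the carbonyl carbon of an acyl azide. C3 is bonded to its oxygen and to N9, and the azide chain runs from N9 through N4 to the terminal N1. As drawn, N4 bears a formal plus charge and N1 a formal minus charge. The step as drawn is `COC(OC)[C@H:6](C)[C:3](=O)[N:9]=[N+:4]=[N-:1]>>COC(OC)[C@H:6](C)[N:9]=[C:3]=O.[N:4]#[N:1]`.

What becomes of the azide chain? The right-hand side shows an isocyanate and dinitrogen, so N9-N4 breaks. N4 and N1 leave as one neutral molecule, and N4-N1 rises to a triple bond. N9 remains on the organic fragment, and neither product bears a formal charge as drawn.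

What becomes of the carbon frame? On the right, C3 is bonded to N9 and its oxygen, and C6 is bonded to N9. C6-C3 breaks and C6-N9 forms, so C6 passes from carbon to nitrogen, taking its hydrogen, its methyl group and its dimethoxymethyl group with it. C3-N9 rises to a double bond, and C3 stands between N9 and its oxygen in the isocyanate. One bond forms, two break and two others change order.

What happens at the stereocentre? The drawn product has the same arrangement at C6, with N9 in the position that C3 held. The hydrogen, the methyl group and the dimethoxymethyl group keep their places around that carbon. None of the bonds in the dimethoxymethyl group stands among those that change.

How high is the pass that carries the acyl azide over to these two products?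

No structure was relaxed in a solvent: each number there rests on single points at the gas-phase geometries and is set against the gas phase; energies are electronic, at B3LYP-D3(BJ)/def2-SVP, the barrier counted from the minimum at the reactant end of the path; 0.5 kcal/mol or less counts as about the same. The calculation gives the rearrangement a barrier of 34.7 kcal/mol in the gas phase.

For acetonitrile, the conductor-like model lowers the barrier by 1.3 kcal/mol; SMD lowers it by 0.7 kcal/mol. For toluene, the conductor-like model lowers the barrier by 0.7 kcal/mol; SMD lowers it by 0.2 kcal/mol: the second counts as about the same as in the gas phase. In the conductor-like model the barrier comes out 0.6 kcal/mol lower in acetonitrile than in toluene.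

By charge is meant the IAO charge. The labelled atoms are the carbon C6, the carbonyl carbon C3 and the azide nitrogens N9, N4 and N1: at them C6-N9 forms, C6-C3 and N9-N4 break, C3-N9 rises to a double bond and N4-N1 rises to a triple bond. At the transition state the labelled atoms bear 0.44 e less charge, signs aside, than at the reactant end of the path. In every 100 steps computed alike whose labelled atoms bear over 0.10 e less charge, signs aside, at the transition state, acetonitrile in the conductor-like model lowers the barrier in 31, raises it in 33 and leaves it about the same in 36: this step belongs to the 31 with the lower barrier; in SMD acetonitrile lowers this step's barrier. On the same geometries the more reliable ωB97M-V/def2-TZVP gives this step a gas-phase barrier of 26.8 kcal/mol.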